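`O[O-:5].Fc1ccc([CH2:7][Br:6])cc1`

As drawn, the reacting carbon C7 is a methylene group that carries Br6 and is attached to a benzene ring; a fluorine atom sits on the ring carbon opposite that attachment. The partner, `[O-:5]O`, bears its formal negative charge on O5, and O5 is bonded to a second oxygen that holds the hydrogen. On the product side stand `O[O:5][CH2:7]c1ccc(F)cc1` and `[Br-:6]`. The O5-C7 bond forms and the C7-Br6 bond breaks in the same step.

From these structures the forecaster reasoned that O5 would approach the primary carbon from the side opposite the bromine without obstruction. It reasoned that the neighbouring ring should spread out whatever charge gathers on the carbon at the saddle point. The fluorine was expected to matter only slightly. The lone pairs on the second oxygen should, in the forecaster's view, make the anion an especially ready nucleophile, and the forecaster concluded that the barrier would be that of an activated substitution. For the reaction energy, the forecaster argued that a stronger bond to oxygen would replace the bond to bromine, and that the charge would pass to a large ion that a polar continuum should stabilise. It thought that the stabilisation of the starting anion would temper this driving force.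

A convention is needed at this point: what follows is electronic energy at ωB97M-V/def2-TZVP on geometries from B3LYP-D3(BJ)/ma-def2-SVP (with p functions on hydrogen) in a conductor-like polarizable continuum model of acetonitrile wherever nothing else is named, with each barrier counted from the separated molecules; the geometries were optimised in that medium too. For this saddle point the calculation gives a barrier in electronic energy above the separated molecules at ωB97M-V/def2-TZVP//B3LYP-D3(BJ)/ma-def2-SVP (with p functions on hydrogen) in a conductor-like polarizable continuum model of acetonitrile that comes to 0.8 kcal/mol. On the height of the climb, the blind forecast of 12.0 kcal/mol for the barrier in electronic energy above the separated molecules at ωB97M-V/def2-TZVP//B3LYP-D3(BJ)/ma-def2-SVP (with p functions on hydrogen) in a conductor-like polarizable continuum model of acetonitrile was 11.2 kcal/mol too high. Across the whole step the computed result is a reaction energy in electronic energy between the separate, relaxed molecules of the two sides at ωB97M-V/def2-TZVP//B3LYP-D3(BJ)/ma-def2-SVP (with p functions on hydrogen) in a conductor-like polarizable continuum model of acetonitrile that comes to -49.9 kcal/mol. The blind forecast of -30.0 kcal/mol for the reaction energy in electronic energy between the separate, relaxed molecules of the two sides at ωB97M-V/def2-TZVP//B3LYP-D3(BJ)/ma-def2-SVP (with p functions on hydrogen) in a conductor-like polarizable continuum model of acetonitrile was 19.9 kcal/mol too high.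

The same saddle point can also be referred to another starting point. With the two partners already associated, the optimised structures yield a barrier in electronic energy above the complex of the two partners at ωB97M-V/def2-TZVP//B3LYP-D3(BJ)/ma-def2-SVP (with p functions on hydrogen) in a conductor-like polarizable continuum model of acetonitrile that comes to 4.7 kcal/mol. At the level of the geometries themselves, counted from the complex of the two partners the barrier in electronic energy at B3LYP-D3(BJ)/ma-def2-SVP (with p functions on hydrogen) in a conductor-like polarizable continuum model of acetonitrile is 2.9 kcal/mol higher than counted from the separated molecules. One caution: in a basis of this size each partner borrows the other's basis functions once the two are close, which lowers the complex and the transition state by a few kcal/mol against the separated molecules (basis-set superposition).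

Finally the level of theory is varied on fixed geometries: the barrier in electronic energy above the separated molecules in a conductor-like polarizable continuum model of acetonitrile, always with the saddle point and the minima on both sides as optimised at B3LYP-D3(BJ)/ma-def2-SVP (with p functions on hydrogen), comes to -0.2 kcal/mol at B3LYP-D3(BJ)/ma-def2-SVP (with p functions on hydrogen), 0.8 kcal/mol at M06-2X/def2-TZVP, -1.3 kcal/mol at PBE0-D3(BJ)/def2-TZVP and 0.8 kcal/mol at ωB97M-V/def2-TZVP.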